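The bonds to be made and broken stand in the drawing `O=C[C:7]1([C:4](=[O:1])[N-:8][Cl:2])CC1>>O=C[C:7]1([N:8]=[C:4]=[O:1])CC1.[Cl-:2]`: C7-N8 forms, C7-C4 breaks and N8-Cl2 breaks. The step drawn here, read from left to right, is a Hofmann rearrangement of an N-haloamide anion to an isocyanate and a halide ion. The reactant `O=C[C:7]1([C:4](=[O:1])[N-:8][Cl:2])CC1` holds a three-membered carbon ring. C7 is a member of that ring, and it carries an aldehyde group and the carbonyl carbon C4. C4 is double-bonded to O1 and single-bonded to N8. N8 carries the formal negative charge and Cl2. On the right of the drawing, `[O:1]=[C:4]=[N:8][C:7]1(C=O)CC1` has N8 on C7, and C4-N8 rises to a double bond. C4 now stands between N8 and O1, and Cl2 appears as the chloride ion `[Cl-:2]`. The group that moves is C7 with its ring and its aldehyde group: it passes from C4 to N8. Cl2 leaves from the atom that receives C7. The two methylene carbons of the ring stay bonded to C7. Open are the place of the transition state, the height of the barrier and the order of the three bond changes.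

The charges are IAO charges and the bond orders are of Wiberg's kind, in the IAO basis. The level is B3LYP-D3(BJ)/ma-def2-SVP (with p functions on hydrogen) in a conductor-like polarizable continuum model of water, the energies are given in electronic energy and a barrier is counted from the minimum at the reactant end of the path, unless something else is named; the geometries were optimised in that medium too. The atoms to look at are C7, N8, C4 and Cl2: 1% into the stretch of the path in which the bonds change, the electronic energy at B3LYP-D3(BJ)/ma-def2-SVP (with p functions on hydrogen) in a conductor-like polarizable continuum model of water stands at 5.0 kcal/mol above the minimum at the reactant end of the path; C7-N8 is 2.32 Å long (bond order 0.04), C7-C4 is 1.56 Å long (0.88), N8-Cl2 is 1.96 Å long (0.85).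

Where does the transition state lie on this stretch? The transition state lies at 40% of the stretch of the path in which the bonds change. The climb to that transition state comes out as a 17.2 kcal/mol barrier above the minimum at the reactant end of the path, in electronic energy at B3LYP-D3(BJ)/ma-def2-SVP (with p functions on hydrogen) in a conductor-like polarizable continuum model of water. Beside it stands a 24.2 kcal/mol barrier above the minimum at the reactant end of the path, in electronic energy at ωB97M-V/def2-TZVP//B3LYP-D3(BJ)/ma-def2-SVP (with p functions on hydrogen) in a conductor-like polarizable continuum model of water. How far have the forming and breaking bonds come at the transition state? At the transition state the three forming and breaking bonds stand, on average, at 44% of their change in bond order; under 40% counts as early and over 60% as late, so it is central; the per cent of the stretch measures something else, the place on the way. How does N8-Cl2 stand against C7-N8 and C7-C4 there? At the transition state, N8-Cl2 is further along than C7-N8, and at the transition state, N8-Cl2 is further along than C7-C4.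

And do the bonds change together or one after the other? Along the path N8-Cl2 changes before C7-N8, and along the path C7-C4 lags behind N8-Cl2. As for the two bonds at C7, along the path C7-C4 and C7-N8 change together. Seen whole, the path runs in one stage. At what places on the stretch do the three bonds reach the middle of their change? N8-Cl2 has made half of its change by 32% of the stretch of the path in which the bonds change; C7-C4 has made half of its change by 50% of that stretch; C7-N8 has made half of its change by 52% of that stretch.

Again the eye goes to C7, N8, C4 and Cl2: 100% into the stretch of the path in which the bonds change, the electronic energy at B3LYP-D3(BJ)/ma-def2-SVP (with p functions on hydrogen) in a conductor-like polarizable continuum model of water stands at 24.9 kcal/mol below the minimum at the reactant end of the path; C7-N8 is 1.47 Å long (bond order 0.91), C7-C4 is 2.13 Å long (0.05), N8-Cl2 is 3.01 Å long (0.01). The point at 100% of that stretch is not the path's end: its energy stands 17.6 kcal/mol above the minimum at the product end of the path. The step has a -42.5 kcal/mol reaction energy between the minima at the two ends of the path, in electronic energy at B3LYP-D3(BJ)/ma-def2-SVP (with p functions on hydrogen) in a conductor-like polarizable continuum model of water. B3LYP-D3(BJ)/ma-def2-SVP puts this step's reaction energy too low: on the same geometries ωB97M-V/def2-TZVP gives -34.0 kcal/mol.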